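How high is the barrier of this step, and how can one saddle point carry so many different numbers?

Let us begin with the drawing: `[CH:7]#[N+:8][S-:5].C1C[C:2](=[O:3])C1>>C1C[C:2]2(C1)[CH:7]=[N:8][S:5][O:3]2`. In the left partner, C7 carries one hydrogen and a triple bond to N8, which bears a formal positive charge. S5 is bonded to N8 and bears the formal negative charge. The other partner is a four-membered ring with a carbonyl group. C2 is the carbonyl carbon, with a ring methylene group on each side, and O3 is its oxygen. Two bonds form, C7-C2 and S5-O3, while C2-O3 drops to a single bond and C7-N8 to a double bond. The product holds a five-membered ring that shares one carbon with the four-membered ring.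

The step drawn here, read from left to right, is a 1,3-dipolar cycloaddition of a nitrile sulfide to a carbonyl group. This way round is computed here as a rival to the other one; whether partners of these two kinds take it in an experiment is not said here.

So what are the questions? How high is the climb to the saddle point? What becomes of that number with another kind of energy, another method, or a solvent model?

The level is ωB97M-V/def2-TZVP//B3LYP-D3(BJ)/def2-SVP in the gas phase and the energies are given in electronic energy, unless something else is named; a barrier is counted from the separated molecules. On this footing the step has a 21.1 kcal/mol barrier in electronic energy above the separated molecules at ωB97M-V/def2-TZVP//B3LYP-D3(BJ)/def2-SVP in the gas phase.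

Now take the kinds of energy in turn. Zero-point energy brings a 23.0 kcal/mol barrier in electronic energy with zero-point energy above the separated molecules at ωB97M-V/def2-TZVP//B3LYP-D3(BJ)/def2-SVP in the gas phase.

The enthalpy of activation is the enthalpy of the saddle point minus that of the separated molecules, so it includes the vibrational and thermal terms of both.

For this step the calculation arrives at a 21.8 kcal/mol barrier in enthalpy above the separated molecules at ωB97M-V/def2-TZVP//B3LYP-D3(BJ)/def2-SVP in the gas phase. Free energy comes next, with a 34.5 kcal/mol barrier in free energy (harmonic, 1 atm) above the separated molecules at ωB97M-V/def2-TZVP//B3LYP-D3(BJ)/def2-SVP in the gas phase. A separate treatment of the low modes yields a 34.2 kcal/mol barrier in free energy (low modes after Grimme, 1 atm) above the separated molecules at ωB97M-V/def2-TZVP//B3LYP-D3(BJ)/def2-SVP in the gas phase. Changing the standard state gives a 32.6 kcal/mol barrier in free energy (harmonic, 1 M) above the separated molecules at ωB97M-V/def2-TZVP//B3LYP-D3(BJ)/def2-SVP in the gas phase. With both changes in place, the step shows a 32.3 kcal/mol barrier in free energy (low modes after Grimme, 1 M) above the separated molecules at ωB97M-V/def2-TZVP//B3LYP-D3(BJ)/def2-SVP in the gas phase.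

Now keep the structures and change the method. On the geometries optimised at B3LYP-D3(BJ)/def2-SVP, the saddle point's and those of the minima on both sides, the barrier in electronic energy above the separated molecules in the gas phase comes to 15.9 kcal/mol at B3LYP-D3(BJ)/def2-SVP, 21.3 kcal/mol at B3LYP/6-31G(d), 18.2 kcal/mol at B3LYP-D3(BJ)/def2-TZVP, 21.7 kcal/mol at ωB97X-D/6-311+G(d,p) and 21.1 kcal/mol at ωB97M-V/def2-TZVP.

Each method can also be set against the one that produced the geometries. In electronic energy in the gas phase, the change from B3LYP-D3(BJ)/def2-SVP to B3LYP/6-31G(d)//B3LYP-D3(BJ)/def2-SVP raises the barrier, counted from the separated molecules, by 5.4 kcal/mol. Next, in electronic energy in the gas phase, the change from B3LYP-D3(BJ)/def2-SVP to B3LYP-D3(BJ)/def2-TZVP//B3LYP-D3(BJ)/def2-SVP raises the barrier, counted from the separated molecules, by 2.3 kcal/mol. Finally, in electronic energy in the gas phase, the change from B3LYP-D3(BJ)/def2-SVP to ωB97X-D/6-311+G(d,p)//B3LYP-D3(BJ)/def2-SVP raises the barrier, counted from the separated molecules, by 5.8 kcal/mol.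

Solvent models come last. Going from the gas phase to a conductor-like polarizable continuum model of acetonitrile at B3LYP-D3(BJ)/def2-SVP, in electronic energy, raises the barrier, counted from the separated molecules, by 3.1 kcal/mol. Likewise, going from the gas phase to the SMD (solvation model based on density) continuum model of acetonitrile at B3LYP-D3(BJ)/def2-SVP, in electronic energy, raises the barrier, counted from the separated molecules, by 3.1 kcal/mol. Turning to the second solvent, going from the gas phase to a conductor-like polarizable continuum model of toluene at B3LYP-D3(BJ)/def2-SVP, in electronic energy, raises the barrier, counted from the separated molecules, by 1.7 kcal/mol. Its other model gives this result: going from the gas phase to the SMD (solvation model based on density) continuum model of toluene at B3LYP-D3(BJ)/def2-SVP, in electronic energy, raises the barrier, counted from the separated molecules, by 2.2 kcal/mol.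

And where does the step lead?

The path ends with a -21.9 kcal/mol reaction energy in electronic energy between the minima at the two ends of the path at ωB97M-V/def2-TZVP//B3LYP-D3(BJ)/def2-SVP in the gas phase.

It also shows a -10.6 kcal/mol reaction energy in electronic energy between the minima at the two ends of the path at B3LYP-D3(BJ)/def2-SVP in the gas phase.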